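The structures as drawn, `C[N+:9](=[CH2:2])[CH2-:1].C[C:7]#[C:8]c1c(F)c(F)c(F)c(F)c1F>>C[N:9]1[CH2:2][C:7](C)=[C:8](c2c(F)c(F)c(F)c(F)c2F)[CH2:1]1`, place a methyl group on N9, the positively charged nitrogen that stands between the two methylene ends, C2 and C1. C2 is joined to N9 by a double bond, and C1 carries the formal negative charge. In the other partner, the triple bond C7-C8 has a methyl group on C7 and, on C8, a benzene ring bearing five fluorine atoms. In the product, N9, C2, C7, C8 and C1 make up a five-membered ring. The methyl group stays on C7, and the fluorinated ring stays on C8. Two bonds form, C2-C7 and C1-C8, and C2-N9 drops to a single bond. C7-C8 stands as a double bond in the drawn product.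

As drawn, from left to right, this step is a 1,3-dipolar cycloaddition of an azomethine ylide to an alkyne.

At the saddle point of this step, the reacting atoms form a ring of five atoms. That saddle point and the minima on both sides were optimised at B3LYP-D3(BJ)/def2-SVP, in the gas phase. The values at B3LYP/def2-SVP and M06-2X/6-31G(d) are single points on those geometries. Two questions are open for this one case. How high is the barrier at each of the three levels? How far apart do the levels place the reaction energy?

Unless something else is named, an energy here is an electronic energy at B3LYP-D3(BJ)/def2-SVP in the gas phase and a barrier is counted from the complex of the two partners. The account begins with the step from the geometry's own level to M06-2X/6-31G(d). Going from B3LYP-D3(BJ)/def2-SVP to M06-2X/6-31G(d)//B3LYP-D3(BJ)/def2-SVP, in electronic energy in the gas phase, moves the barrier, counted from the complex of the two partners, by 0.1 kcal/mol: the two values count as about the same.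

Now the barriers themselves, with the geometry's own level at the head of the list. On the geometries optimised at B3LYP-D3(BJ)/def2-SVP, the saddle point's and those of the minima on both sides, the barrier in electronic energy above the complex of the two partners in the gas phase comes to 2.5 kcal/mol at B3LYP-D3(BJ)/def2-SVP, 3.5 kcal/mol at B3LYP/def2-SVP and 2.6 kcal/mol at M06-2X/6-31G(d).

The second question concerns the two ends of the path. At the level of the optimisation, the calculation assigns the step a -76.5 kcal/mol reaction energy between the minima at the two ends of the path, in electronic energy at B3LYP-D3(BJ)/def2-SVP in the gas phase. The corresponding single point yields a -75.5 kcal/mol reaction energy between the minima at the two ends of the path, in electronic energy at B3LYP/def2-SVP//B3LYP-D3(BJ)/def2-SVP in the gas phase. The remaining level gives the step a -85.0 kcal/mol reaction energy between the minima at the two ends of the path, in electronic energy at M06-2X/6-31G(d)//B3LYP-D3(BJ)/def2-SVP in the gas phase. Outside that comparison, ωB97M-V/def2-TZVP, which benchmarks usually find more accurate, gives this step a reaction energy of -81.5 kcal/mol on the same geometries.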